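`FC(F)(F)[C:3]([C@H:6](c1ccccc1)[CH2:8][CH:2]=[CH2:1])=[CH2:7]`

Reading the drawing. C6 is a stereocentre and carries the phenyl ring and a hydrogen. One neighbour of C6 is C3, which carries the trifluoromethyl group and is double-bonded to C7, a methylene end. The other neighbour of C6 is C8, a methylene bonded to C2, and C2 is double-bonded to the terminal C1. The chain therefore has two carbon-carbon double bonds, C3-C7 and C1-C2, with C6 and C8 between them. The step as drawn: `FC(F)(F)[C:3]([C@H:6](c1ccccc1)[CH2:8][CH:2]=[CH2:1])=[CH2:7]>>FC(F)(F)/[C:3](=[CH:6]/c1ccccc1)[CH2:7][CH2:1][CH:2]=[CH2:8]`. As drawn, from left to right, this step is a Cope rearrangement.

Comparing the two sides: C1-C7 forms and C8-C6 breaks. C2-C8 rises to a double bond. C6-C3 rises to a double bond. C1-C2 drops to a single bond. C3-C7 drops to a single bond. In the drawn product the phenyl ring is on C6 and the trifluoromethyl group is on C3, with these two carbons now joined by a double bond, and C8 is the new methylene end. C6 is no longer a stereocentre. At the computed transition state the reacting atoms C1, C2, C8, C6, C3 and C7 form a ring of six atoms, in a boat shape.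

Open questions for the path. Where on it does the transition state lie? How high is it? Do the bond changes come together or one after the other? And where does the product end stand against the reactant end?

Conventions for these notes: what follows is electronic energy at B3LYP-D3(BJ)/def2-SVP in the gas phase wherever nothing else is named, with each barrier counted from the minimum at the reactant end of the path. Also, the bond orders are of Wiberg's kind, in the IAO basis.

Two distances to watch all the way: C1 to C7, and C8 to C6. 1% into the stretch of the path in which the bonds change, the electronic energy at B3LYP-D3(BJ)/def2-SVP in the gas phase stands at 16.2 kcal/mol above the minimum at the reactant end of the path; C1-C7 is 2.74 Å long (bond order 0.03), C8-C6 is 1.65 Å long (0.90).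

Now the top of the climb. In the calculation, the transition state comes at 52% of the stretch of the path in which the bonds change, and judged by how far the bond changes have come, the transition state is central. How long are the two bonds at that place on the path? 52% into the stretch of the path in which the bonds change, the electronic energy at B3LYP-D3(BJ)/def2-SVP in the gas phase stands at 36.1 kcal/mol above the minimum at the reactant end of the path; C1-C7 is 2.26 Å long (bond order 0.36), C8-C6 is 2.27 Å long (0.37).

How high is that top? The climb comes out as a barrier in electronic energy above the minimum at the reactant end of the path at B3LYP-D3(BJ)/def2-SVP in the gas phase that comes to 36.1 kcal/mol. Right beside it stands a barrier in electronic energy above the minimum at the reactant end of the path at ωB97M-V/def2-TZVP//B3LYP-D3(BJ)/def2-SVP in the gas phase that comes to 44.8 kcal/mol.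

Next, the question of how the bond changes line up. Along the path the bonds change in one stage. Bond by bond, C8-C6 is half changed at 44% of the stretch of the path in which the bonds change, and C1-C7 is half changed at 60% of that stretch. At the saddle point the pair compares like this: C8-C6 is further along than C1-C7 at the transition state.

Past the top, back to the same two distances, now with the phenyl-bearing C6 and the methylene C7 as the atoms to look at. 98% into the stretch of the path in which the bonds change, the electronic energy at B3LYP-D3(BJ)/def2-SVP in the gas phase stands at 14.4 kcal/mol above the minimum at the reactant end of the path; C1-C7 is 1.66 Å long (bond order 0.91), C8-C6 is 2.69 Å long (0.03). The point at 98% of that stretch is not the path's end: its energy stands 18.1 kcal/mol above the minimum at the product end of the path. The calculation gives a reaction energy of -3.7 kcal/mol in electronic energy between the minima at the two ends of the path at B3LYP-D3(BJ)/def2-SVP in the gas phase.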